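`CCC(=O)[C:1]1=[CH:2][O:7][C:3]1(C)C>>CCC(=O)[C:1]([CH:2]=[O:7])=[C:3](C)C`

`C[C:3]1(C)[O:7][CH:2]=[C:1]1c1cccc([N+](=O)[O-])c1>>C[C:3](C)=[C:1](c1cccc([N+](=O)[O-])c1)[CH:2]=[O:7]`

As drawn, from left to right, either reaction is a four-electron ring opening of a 2H-oxete.

What stays the same in the propanoyl member and the 3-nitrophenyl member: the ring and everything that happens to it. Each reactant is a four-membered ring with one oxygen and one double bond in it. Going round, the ring atoms are C1, C2, O7 and C3. C1 and C2 share the double bond, C2 carries one hydrogen, and C3 carries two methyl groups. One bond breaks, O7-C3, and no new connection forms, so the ring opens to the open chain C3, C1, C2, O7. C2-O7 rises to a double bond. C1-C3 rises to a double bond. C2-C1 drops to a single bond.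

The one thing changed is the group on C1: a propanoyl group in the propanoyl member, joined through its carbonyl carbon, and a 3-nitrophenyl group in the 3-nitrophenyl member, joined through a ring carbon, with the nitro group meta to that carbon. So the group sits directly on a reacting atom. C1 neither makes nor breaks a connection, but it is an end of two bonds that change order, and it is next to C3, one end of the bond that breaks.

Each product is an aldehyde: C2 is the aldehyde carbon, O7 its oxygen, and C2 hangs on C1, which is doubly bonded to C3 with its two methyl groups. The propanoyl member's product has a ketone carbonyl on C1 as well; the 3-nitrophenyl member's product has the substituted benzene ring there.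

Every barrier below is an electronic energy in the gas phase; both members' barriers are counted from the reactant at its lowest located minimum; the geometries come from B3LYP-D3(BJ)/def2-SVP for both levels; two barriers that lie 1.0 kcal/mol or less apart count as too close to call.

The barriers at B3LYP-D3(BJ)/def2-SVP are 19.7 kcal/mol for the propanoyl member and 24.0 kcal/mol for the 3-nitrophenyl member; the gap is 4.3 kcal/mol, and the lower barrier is the propanoyl member's.

At ωB97M-V/def2-TZVP one finds a barrier of 23.5 kcal/mol for the propanoyl member and of 27.8 kcal/mol for the 3-nitrophenyl member: the two lie 4.3 kcal/mol apart, and the propanoyl member has the lower barrier.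

The change from B3LYP-D3(BJ)/def2-SVP to ωB97M-V/def2-TZVP moves the propanoyl member's barrier by +3.8 kcal/mol and the 3-nitrophenyl member's by +3.8 kcal/mol: taken as the 3-nitrophenyl member's barrier less the propanoyl member's, the gap is +4.3 kcal/mol before the change and after, the same to the tenth.

Taking the counted pairs of the class together, 368 pairs of 264 reactions, 3.5 kcal/mol is the median size of a barrier's move and 0.3 kcal/mol that of a gap's; eight of ten gaps move by 1.5 kcal/mol or less; among the 296 pairs with a called gap at B3LYP-D3(BJ)/def2-SVP the order is the same at ωB97M-V/def2-TZVP for 279, the other way round for none and too close to call for 17; this pair is among those counted.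

Where a further pair of the class comes in, the estimate of the gap at ωB97M-V/def2-TZVP is the gap at B3LYP-D3(BJ)/def2-SVP, to within 1.5 kcal/mol in eight cases of ten; a single barrier is another matter: its median move, 3.5 kcal/mol, is at least twice the gap's, 0.3 kcal/mol; how true either level is lies outside these numbers.

This pair's gap moves by 0.0 kcal/mol, within the allowance of 1.5 kcal/mol; the propanoyl member has the lower barrier at B3LYP-D3(BJ)/def2-SVP and at ωB97M-V/def2-TZVP alike: the order holds.

How often such an estimate holds was counted on some computed cases of the class; for further cases it may hold less often.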